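Study note, the step as drawn: `CC(C)/[CH:9]=[S+:4]/[O-:7].CS(=O)(=O)[C:8](C)=[CH2:5]>>CC(C)[C@H:9]1[S:4][O:7][CH2:5][C@:8]1(C)S(C)(=O)=O`. First, the forecaster reasoned that the methylsulfonyl group on C8 would be a strong electron acceptor; it reasoned that C5 would then be the electron-poor end of the alkene. As drawn, from left to right, this step is a 1,3-dipolar cycloaddition of a sulfine (a thiocarbonyl oxide) to an alkene. Partner A is `CC(C)/[CH:9]=[S+:4]/[O-:7]`, which bears S4, O7 and C9, and partner B is `[CH2:5]=[C:8](C)S(C)(=O)=O`, which bears C5 and C8. Two bonds form, C9-C8 and O7-C5, and a five-membered ring closes through C9, S4, O7, C5 and C8. S4 stands between C9 and O7 in the dipole, and the product keeps S4 bonded to both. C5 is the methylene end of the alkene, and C8 is its substituted end. C9 carries the isopropyl group, and C8 carries a methyl group next to the methylsulfonyl group.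

The oxygen end of the dipole should be the nucleophile, and it should go for C5. The forecaster reasoned that C8 would become a quaternary centre, and that this would delay C9-C8. The forecaster argued that the isopropyl group on C9 would add to that delay. It expected a clearly uneven saddle point, with O7-C5 the short contact and C9-C8 the long one. The forecaster pictured both forming bonds partway along and C8 not yet pyramidal, so the transition state should be central. For the climb, the forecaster thought sulfines would be reactive dipoles. It reasoned that the new quaternary centre and the lost conjugation of the sulfine would raise the cost. It also reasoned that the complex of the two partners would already be somewhat stabilised.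

Now the optimised saddle point. For the carbon-carbon contact, the calculation has C9-C8 measuring 2.37 Å at the transition state. The forecast of 2.35 Å for C9-C8 came out 0.02 Å too short, which counts as a hit. For the carbon-oxygen contact, the optimised structure has O7-C5 measuring 1.91 Å. The forecast of 2.00 Å for O7-C5 came out 0.09 Å too long, which counts as a hit. For scale, the closed ring has C9-C8 measuring 1.56 Å at the product end of the path and O7-C5 measuring 1.42 Å. The path has a single stage.

Next, how far the bonds have come, where the bond orders are of Wiberg's kind, in the IAO basis and the charges are IAO charges, at B3LYP-D3(BJ)/def2-SVP. The two new bonds carry a C9-C8 bond order of 0.33 at the transition state and an O7-C5 bond order of 0.47. The bonds already present in the partners carry a C9-S4 bond order of 1.35, a C8-C5 bond order of 1.42 and an S4-O7 bond order of 1.08. In terms of progress, C9-C8 stands at 33% of its change in bond order, and O7-C5 stands at 46% of its change in bond order. On average the two forming bonds stand at 40% of their change in bond order. As to where the saddle point sits on the path, the blind forecast that the transition state would be central does not hold: the saddle point is early.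

Charge moves between the partners too: partner A has given up 0.04 e of charge at the transition state, and partner B has taken up 0.04 e of charge at the transition state. Partner A has the HOMO of partner A at -6.7 eV at B3LYP-D3(BJ)/def2-SVP and the LUMO of partner A at -1.9 eV at B3LYP-D3(BJ)/def2-SVP. Partner B has the HOMO of partner B at -7.7 eV at B3LYP-D3(BJ)/def2-SVP and the LUMO of partner B at -1.0 eV at B3LYP-D3(BJ)/def2-SVP. On the frontier orbitals, the gap from the HOMO of partner A to the LUMO of partner B at B3LYP-D3(BJ)/def2-SVP, 5.7 eV, and the gap from the HOMO of partner B to the LUMO of partner A at B3LYP-D3(BJ)/def2-SVP, 5.8 eV, are about the same.

Unless something else is named, an energy here is an electronic energy with zero-point energy at ωB97M-V/def2-TZVP on geometries from B3LYP-D3(BJ)/def2-SVP in the gas phase, and a barrier is counted from the complex of the two partners. Next comes a reaction energy in electronic energy with zero-point energy between the minima at the two ends of the path at ωB97M-V/def2-TZVP//B3LYP-D3(BJ)/def2-SVP in the gas phase that comes to -19.5 kcal/mol. The climb out of the complex comes to a 24.0 kcal/mol barrier in electronic energy with zero-point energy above the complex of the two partners at ωB97M-V/def2-TZVP//B3LYP-D3(BJ)/def2-SVP in the gas phase. The blind forecast of 18.0 kcal/mol for the barrier in electronic energy with zero-point energy above the complex of the two partners at ωB97M-V/def2-TZVP//B3LYP-D3(BJ)/def2-SVP in the gas phase came out 6.0 kcal/mol too low.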